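Bonds to account for in `Clc1cccc([N+:8]([BH3-:1])=[CH2:2])c1>>Clc1cccc([N:8]([BH2:1])[CH3:2])c1`: H1-C2 is made, B1-H1 is broken. As drawn, from left to right, this step is a hydride shift from boron to carbon in the Lewis adduct of a borane and an imine. The step starts from the Lewis adduct of the borane and the imine, and the B-N bond stays; the saddle point and the path are computed here for that adduct alone, in the gas phase. Reading the left side, `[BH3-:1][N+:8](=[CH2:2])c1cccc(Cl)c1`, N8 carries the formal plus charge and has three partners: B1, C2 through a double bond, and a carbon of a benzene ring. B1 carries the formal minus charge and three hydrogens, one of them H1. C2 is a methylene end, with two hydrogens of its own and N8 as its one heavy partner. The ring has a chlorine meta to N8, with one ring carbon between the carbon bearing chlorine and the carbon bearing N8. The right side, `[BH2:1][N:8]([CH3:2])c1cccc(Cl)c1`, has no formal charges. The former H1 sits on C2, and C2 is a methyl carbon with three hydrogens. B1 is a neutral boron with three partners: its two remaining hydrogens and N8. C2-N8 drops to a single bond. N8 is a neutral nitrogen with three single bonds, to B1, to C2 and to the ring. The two sides are isomers, with the same atoms in each. The energies are electronic, in the gas phase; reaction energies are differences between the reactant and the product, each at its lowest located minimum; only the level of the energy changes: the geometries are those of B3LYP-D3(BJ)/def2-SVP. This step's reaction energy is -32.8 kcal/mol at B3LYP-D3(BJ)/def2-SVP and -31.4 kcal/mol at B3LYP-D3(BJ)/def2-TZVP, a shift of +1.4 kcal/mol. In this class, with 90 steps counted, the same change of level shifts the reaction energy by +1.3 kcal/mol in the median, by +0.9 kcal/mol to +1.6 kcal/mol in eight of ten; this step, one of those counted, lies inside that span. Given a further step of the class, add 1.3 kcal/mol to the value at B3LYP-D3(BJ)/def2-SVP, and the result estimates its reaction energy at B3LYP-D3(BJ)/def2-TZVP, with a margin of 0.4 kcal/mol, that span's farthest reach from its median; it is the shift's spread that the margin measures: how near either level comes to the true value is another matter. Applied to this step, the rule turns -32.8 kcal/mol into -31.5 kcal/mol (plus 1.3 kcal/mol), against -31.4 kcal/mol at B3LYP-D3(BJ)/def2-TZVP, 0.1 kcal/mol away, inside the margin.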